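In `COC(=O)c1ccc([C:2]#[N+:9][CH-:1][C:8](C#N)=[CH2:3])cc1>>COC(=O)c1ccc([C:2]2=[N:9][CH:1]=[C:8](C#N)[CH2:3]2)cc1` one bond has to be made, C2-C3, and none is drawn as breaking. The rest of the change lies in bonds that stay in place. C1-C8, drawn single in the reactant, rises to a double bond. C8-C3 drops to a single bond. C2-N9 is drawn triple on the left and double on the right. In the reactant C1 carries the formal negative charge and N9 the formal positive charge, while the product carries no formal charges. C2 bears the benzene ring with its ester group, C8 bears the cyano group, and C3 is a methylene end. The product holds a five-membered ring of one nitrogen and four carbons. As drawn, from left to right, this step is a 1,5-electrocyclisation of a C-vinyl nitrile ylide.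

The saddle point and the minima on both sides were optimised at B3LYP-D3(BJ)/def2-SVP in the gas phase. Each other level here is a single point on those same structures. What does each of these levels do to the barrier? How high is the barrier at each of them? And what reaction energy does each one give? Unless the sentence names something else, read every energy as electronic energy at B3LYP-D3(BJ)/def2-SVP in the gas phase and every barrier as measured from the reactant at its lowest located minimum.

The shifts come first, beginning with the two levels built on the same functional as the geometry's own. Set against B3LYP-D3(BJ)/def2-SVP, B3LYP/6-31G(d)//B3LYP-D3(BJ)/def2-SVP moves the barrier, counted from the reactant at its lowest located minimum, by 0.5 kcal/mol: the two values count as about the same (this shift includes the effect of dropping the dispersion correction); both barriers are in electronic energy in the gas phase. For the second of the pair, set against B3LYP-D3(BJ)/def2-SVP, B3LYP-D3(BJ)/def2-TZVP//B3LYP-D3(BJ)/def2-SVP moves the barrier, counted from the reactant at its lowest located minimum, by 0.9 kcal/mol: the two values count as about the same; both barriers are in electronic energy in the gas phase. Two further levels use other functionals. With the first of them, set against B3LYP-D3(BJ)/def2-SVP, PBE0-D3(BJ)/def2-TZVP//B3LYP-D3(BJ)/def2-SVP lowers the barrier, counted from the reactant at its lowest located minimum, by 1.6 kcal/mol; both barriers are in electronic energy in the gas phase. With the last, set against B3LYP-D3(BJ)/def2-SVP, ωB97X-D/def2-SVP//B3LYP-D3(BJ)/def2-SVP lowers the barrier, counted from the reactant at its lowest located minimum, by 1.2 kcal/mol; both barriers are in electronic energy in the gas phase.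

How high, then, is the barrier to forming C2-C3 at each level? Keeping the structures of the saddle point and of the minima on both sides as B3LYP-D3(BJ)/def2-SVP gave them, the barrier in electronic energy above the reactant at its lowest located minimum in the gas phase is 12.2 kcal/mol at B3LYP-D3(BJ)/def2-SVP, 11.7 kcal/mol at B3LYP/6-31G(d), 11.3 kcal/mol at B3LYP-D3(BJ)/def2-TZVP, 10.6 kcal/mol at PBE0-D3(BJ)/def2-TZVP and 11.0 kcal/mol at ωB97X-D/def2-SVP.

Now the reaction energies, in the same order of levels, with the geometry's own level at the head. For the step from the open reactant to the ring, the calculation finds a reaction energy of -45.2 kcal/mol in electronic energy between the reactant and the product, each at its lowest located minimum at B3LYP-D3(BJ)/def2-SVP in the gas phase. Next in line stands a reaction energy of -46.9 kcal/mol in electronic energy between the reactant and the product, each at its lowest located minimum at B3LYP/6-31G(d)//B3LYP-D3(BJ)/def2-SVP in the gas phase. The third value is a reaction energy of -44.1 kcal/mol in electronic energy between the reactant and the product, each at its lowest located minimum at B3LYP-D3(BJ)/def2-TZVP//B3LYP-D3(BJ)/def2-SVP in the gas phase. Then comes a reaction energy of -51.2 kcal/mol in electronic energy between the reactant and the product, each at its lowest located minimum at PBE0-D3(BJ)/def2-TZVP//B3LYP-D3(BJ)/def2-SVP in the gas phase. The account closes with a reaction energy of -53.5 kcal/mol in electronic energy between the reactant and the product, each at its lowest located minimum at ωB97X-D/def2-SVP//B3LYP-D3(BJ)/def2-SVP in the gas phase.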